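`[O:1]=[CH2:2].C=C[CH:6](C)[NH2:8]`

Both reactions pair formaldehyde, `C=O`, with a primary amine whose nitrogen N8 sits on a carbon, C6, that also carries a methyl group and the hydrogen H6. In the vinyl member the amine is `C=C[CH:6](C)[NH2:8]`; in the 1-methylhydrazinyl member it is `C[CH:6]([NH2:8])N(C)N`. The group that varies stands directly on C6, an atom that gives up a bond.

What has to happen can be read from the drawn reaction, `[O:1]=[CH2:2].C=C[CH:6](C)[NH2:8]>>[OH:1][CH3:2].[H]/[N:8]=[C:6](\C)C=C`. H6 leaves C6 and C2-H6 forms. H8 leaves N8 and O1-H8 forms. The products are methanol and an imine, and the reacting atoms form a ring of six atoms at the transition state.

What would the change on C6 do? The forecaster reasoned that C6 takes on positive character as H6 departs like a hydride. It reasoned that any group on C6 able to feed electron density into that centre would bring the barrier down. The vinyl group was expected to help only through conjugation with the new double bond. The nitrogen lone pair next to C6 was expected to donate more strongly and to make H6 a better hydride. The forecaster therefore expected the 1-methylhydrazinyl member to have the lower barrier by a clear margin.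

A convention comes before any energy: unless something else is named, an energy here is an electronic energy at ωB97M-V/def2-TZVP on geometries from B3LYP-D3(BJ)/def2-SVP in the gas phase, and a barrier is counted from the complex of the two partners. On the order of the two members, the blind forecast that the 1-methylhydrazinyl member would have the lower barrier holds: the barrier in electronic energy above the complex of the two partners at ωB97M-V/def2-TZVP//B3LYP-D3(BJ)/def2-SVP in the gas phase for the 1-methylhydrazinyl member, 23.8 kcal/mol, is lower than that for the vinyl member, 31.0 kcal/mol. As for the size of the difference, the blind forecast of 5.0 kcal/mol for the gap by which the 1-methylhydrazinyl member would lie below the other, both barriers taken in electronic energy above the complex of the two partners at ωB97M-V/def2-TZVP//B3LYP-D3(BJ)/def2-SVP in the gas phase, came out 2.2 kcal/mol too small. In the calculation, the barrier in electronic energy above the complex of the two partners at ωB97M-V/def2-TZVP//B3LYP-D3(BJ)/def2-SVP in the gas phase of the 1-methylhydrazinyl member lies 7.2 kcal/mol below that of the vinyl member.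

How far has each bond come at the saddle point? Throughout, bond orders are Wiberg bond orders in the IAO basis, at B3LYP-D3(BJ)/def2-SVP. The group stands on C6, and the bond from C6 to H6 is the one to ask about at the start: the share of its change in bond order that H6-C6 has made at the transition state of the vinyl member, 65%, is larger than the share of its change in bond order that C6-H6 has made at the transition state of the 1-methylhydrazinyl member, 56%. For the partner bond at the carbonyl carbon, the share of its change in bond order that C2-H6 has made at the transition state of the vinyl member, 61%, is larger than that at the transition state of the 1-methylhydrazinyl member, 52%.

Within each member the two hydrogens can be set side by side. At the transition state of the vinyl member, H6-C6 is further along than H8-N8, and at the transition state of the 1-methylhydrazinyl member, C6-H6 is further along than N8-H8. On the nitrogen side, the share of its change in bond order that N8-H8 has made at the transition state of the 1-methylhydrazinyl member, 18%, is smaller than the share of its change in bond order that H8-N8 has made at the transition state of the vinyl member, 29%.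

How evenly do the bonds change? The synchronicity at the transition state of the 1-methylhydrazinyl member, 0.66, is smaller than that at the transition state of the vinyl member, 0.74. Over the four bonds, the mean share of their change in bond order that the four forming and breaking bonds have made at the transition state of the vinyl member, 46%, is larger than that at the transition state of the 1-methylhydrazinyl member, 36%. On position along the path, the transition state of the vinyl member is central, while the transition state of the 1-methylhydrazinyl member is early.

Where does the step end? The reaction energy in electronic energy between the minima at the two ends of the path at ωB97M-V/def2-TZVP//B3LYP-D3(BJ)/def2-SVP in the gas phase for the 1-methylhydrazinyl member, -19.5 kcal/mol, is lower than that for the vinyl member, -10.1 kcal/mol.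

And the bond from oxygen to H8 at the transition state? In this pair the lower barrier in electronic energy above the complex of the two partners at ωB97M-V/def2-TZVP//B3LYP-D3(BJ)/def2-SVP in the gas phase goes with the smaller share of its change in bond order that O1-H8 has made at the transition state.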